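`CC(=O)/[N:6]=[C:9](\[S-])[NH2+:8]c1ccc(Cl)cc1.[OH2:5]`

Let us begin with the drawing on the board. N6 carries the acetyl group and stands doubly bonded to C9. C9 also holds a sulfur with a formal negative charge, and its third neighbour is N8. N8 bears the chlorophenyl ring, two hydrogens, one of them H8, and a formal positive charge. Next to this molecule we have one water, made up of O5, H5 and a further hydrogen. Written out, the step is `CC(=O)/[N:6]=[C:9](\[S-])[NH2+:8]c1ccc(Cl)cc1.[OH2:5]>>CC(=O)[NH:6][C:9](=S)[NH:8]c1ccc(Cl)cc1.[OH2:5]`.

As drawn, from left to right, this step is a proton transfer step of an addition of a nitrogen nucleophile to a heterocumulene (the proton moves in the zwitterion over one relay molecule).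

Four bonds to hydrogen change on our board: two form and two break. H8-N8 breaks and H8-O5 forms; O5-H5 breaks and N6-H5 forms. N6-C9 drops to a single bond. In the product N6 and N8 each hold one hydrogen, the sulfur is doubly bonded to C9, and no formal charge is left. O5 leaves as water again, now holding H8 in place of H5.

What might we say from the structures alone? The forecaster reasoned that H8 would be strongly acidic on the cationic N8. It reasoned that N6 would take a proton well despite the acetyl group on it. The forecaster thought water would be an ideal shuttle because one oxygen would both take and give. The forecaster judged that the heavy atoms of the bridge would already be close in the complex. From all this one would expect a low-lying saddle point.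

The forecaster expected the neutral product to lie clearly below the charged form. It reasoned that both nitrogen lone pairs would be delocalized into the thiocarbonyl. It reasoned that N6 would share its lone pair with the acetyl carbonyl as well. The forecaster thought the charge-separated reactant would give up part of that delocalization.

A word on our convention: barriers are counted from the complex of the two partners; the geometries were optimised in that medium too; unless something else is named they are given in electronic energy, in a conductor-like polarizable continuum model of water, at ωB97M-V/def2-TZVP//B3LYP-D3(BJ)/ma-def2-SVP (with p functions on hydrogen).

How high is the saddle point? The calculation finds a barrier in electronic energy above the complex of the two partners at ωB97M-V/def2-TZVP//B3LYP-D3(BJ)/ma-def2-SVP (with p functions on hydrogen) in a conductor-like polarizable continuum model of water that comes to 12.2 kcal/mol.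

The blind forecast of 8.0 kcal/mol for the barrier in electronic energy above the complex of the two partners at ωB97M-V/def2-TZVP//B3LYP-D3(BJ)/ma-def2-SVP (with p functions on hydrogen) in a conductor-like polarizable continuum model of water came out 4.2 kcal/mol too low.

Bare electronic energy is our starting point, so let us walk through the other kinds. Zero-point energy is the vibrational energy that a molecule keeps even in its lowest vibrational state, and the bare electronic energy leaves it out. Counting that term in, we have a barrier in electronic energy with zero-point energy above the complex of the two partners at ωB97M-V/def2-TZVP//B3LYP-D3(BJ)/ma-def2-SVP (with p functions on hydrogen) in a conductor-like polarizable continuum model of water that comes to 9.1 kcal/mol. Enthalpy is the next kind on our list, with a barrier in enthalpy above the complex of the two partners at ωB97M-V/def2-TZVP//B3LYP-D3(BJ)/ma-def2-SVP (with p functions on hydrogen) in a conductor-like polarizable continuum model of water that comes to 8.1 kcal/mol. Free energy comes after it, and here the calculation has a barrier in free energy (harmonic, 1 atm) above the complex of the two partners at ωB97M-V/def2-TZVP//B3LYP-D3(BJ)/ma-def2-SVP (with p functions on hydrogen) in a conductor-like polarizable continuum model of water that comes to 10.5 kcal/mol. Another treatment of the soft vibrations gives a barrier in free energy (low modes after Grimme, 1 atm) above the complex of the two partners at ωB97M-V/def2-TZVP//B3LYP-D3(BJ)/ma-def2-SVP (with p functions on hydrogen) in a conductor-like polarizable continuum model of water that comes to 10.1 kcal/mol. The standard state comes last, with a barrier in free energy (harmonic, 1 M) above the complex of the two partners at ωB97M-V/def2-TZVP//B3LYP-D3(BJ)/ma-def2-SVP (with p functions on hydrogen) in a conductor-like polarizable continuum model of water that comes to 10.5 kcal/mol and a barrier in free energy (low modes after Grimme, 1 M) above the complex of the two partners at ωB97M-V/def2-TZVP//B3LYP-D3(BJ)/ma-def2-SVP (with p functions on hydrogen) in a conductor-like polarizable continuum model of water that comes to 10.1 kcal/mol.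

Now we keep the saddle point and its neighbouring minima where they are and vary the functional. The barrier in electronic energy above the complex of the two partners in a conductor-like polarizable continuum model of water, always with the saddle point and the minima on both sides as optimised at B3LYP-D3(BJ)/ma-def2-SVP (with p functions on hydrogen), comes to 9.1 kcal/mol at B3LYP-D3(BJ)/ma-def2-SVP (with p functions on hydrogen), 9.0 kcal/mol at PBE0-D3(BJ)/def2-TZVP, 12.5 kcal/mol at ωB97X-D/def2-TZVP and 12.2 kcal/mol at ωB97M-V/def2-TZVP.

Then the surrounding medium. Going from the gas phase to a conductor-like polarizable continuum model of water at B3LYP-D3(BJ)/ma-def2-SVP (with p functions on hydrogen), both on the geometries optimised in a conductor-like polarizable continuum model of water, in electronic energy, moves the barrier, counted from the complex of the two partners, by 0.6 kcal/mol, which counts as about the same. Another medium now: going from the gas phase to a conductor-like polarizable continuum model of dichloromethane at B3LYP-D3(BJ)/ma-def2-SVP (with p functions on hydrogen), both on the geometries optimised in a conductor-like polarizable continuum model of water, in electronic energy, moves the barrier, counted from the complex of the two partners, by 0.7 kcal/mol, which counts as about the same. And a third: going from the gas phase to a conductor-like polarizable continuum model of acetonitrile at B3LYP-D3(BJ)/ma-def2-SVP (with p functions on hydrogen), both on the geometries optimised in a conductor-like polarizable continuum model of water, in electronic energy, moves the barrier, counted from the complex of the two partners, by 0.6 kcal/mol, which counts as about the same.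

Where does the step lead? The step has a reaction energy of -20.1 kcal/mol in electronic energy between the minima at the two ends of the path at ωB97M-V/def2-TZVP//B3LYP-D3(BJ)/ma-def2-SVP (with p functions on hydrogen) in a conductor-like polarizable continuum model of water. The path also shows a reaction energy of -21.8 kcal/mol in electronic energy between the minima at the two ends of the path at B3LYP-D3(BJ)/ma-def2-SVP (with p functions on hydrogen) in a conductor-like polarizable continuum model of water.

The blind forecast of -14.0 kcal/mol for the reaction energy in electronic energy between the minima at the two ends of the path at ωB97M-V/def2-TZVP//B3LYP-D3(BJ)/ma-def2-SVP (with p functions on hydrogen) in a conductor-like polarizable continuum model of water came out 6.1 kcal/mol too high.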